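`Cn1ncnc1COc1c(-c2ccccc2F)c2cn[n:5][c:7](-[c:8]3[c:1]([F:6])cc(F)c[c:4]3[F:3])[n:2]2[n:9]1`

I start with the rings. A triazole ring carrying a methyl group hangs from a methylene, and that methylene leads through an ether oxygen to a fused aromatic core. The core holds several ring nitrogens, and N2 sits at the ring junction with N9 bonded to it. A fluorophenyl ring sits on the carbon beside the oxygen-bearing carbon. At the other end of the core, C7 carries a trifluorophenyl ring through a single bond to C8. A third fluorine on that ring lies opposite C8, far from the core. Here is the whole molecule: `Cn1ncnc1COc1c(-c2ccccc2F)c2cn[n:5][c:7](-[c:8]3[c:1]([F:6])cc(F)c[c:4]3[F:3])[n:2]2[n:9]1`.

No bond forms or breaks: this is a turn about the bond between two aromatic rings, through the plane.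

I want a shape and an energy at each point along this motion.

OrbMol v2, a neural network potential, gave the geometries and energies.

I read the axis first, then its neighbours. Around C7-C8, N2 belongs to a fused ring, N5 is bare, C1 bears a fluorine and C4 bears a fluorine. The labels F3 and F6 mark those fluorines. Which atoms meet as the rings pass through the plane? In the flat form N2 lines up with C4, and N5 with C1.

How far does the aryl ring turn to get there? The twist about C7-C8 reads 0° at the saddle point, against about 65° at the start and about 65° at the end. At the saddle point the dihedral angle N2-C7-C8-C1 comes to 180°.

How near do the fluorines come to the nitrogens of the core? Where N2 passes C4, the nearest approach is N9···F3 at 2.45 Å. Where N5 passes C1, the nearest approach is N5···F6 at 2.46 Å.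

Does the axis stretch, and does the ring tilt? At the start C7-C8 is 1.48 Å, at the saddle point 1.50 Å, at the end 1.48 Å. At the saddle point the angle C7-C8-C1 comes to 119°; it is 123° at the start and 122° at the end.

The potential was trained to reproduce ωB97M-V/def2-TZVPD results.

That settles the shape, and I turn to the energies.

All is gas phase and electronic energy, with the first minimum as the zero.

Getting from the start to the saddle point costs a barrier of 18.3 kcal/mol.

Only one starting conformer was followed.

Where does the end lie? The end lies at 0.5 kcal/mol against the start, which counts as level.

I check the other sense of the turn last.

One ring is symmetric about the axis in the drawing, so a turn in the opposite sense brings equivalent atoms together; it was not computed.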